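`N=[C:4]=[NH:9].C=[C:7]=[CH:2][CH3:1]`

In this step C4-C7 forms, N9-H1 forms and C1-H1 breaks, and you read all three off this reaction: `N=[C:4]=[NH:9].C=[C:7]=[CH:2][CH3:1]>>[H]/N=[C:4](\[C:7](=C)[CH:2]=[CH2:1])[NH2:9]`. Steps of two public data sets, computed anew, with the same pattern of forming, breaking and order-changing bonds between the same elements make up its class.

What are the two molecules? The first partner, `N=[C:4]=[NH:9]`, is the parent carbodiimide. Its central carbon, C4, carries two double bonds, one to N9 and one to the other nitrogen, and each nitrogen bears one hydrogen. The second partner, `C=[C:7]=[CH:2][CH3:1]`, is methylallene. Its central carbon, C7, also carries two double bonds, one to a terminal methylene group and one to C2. C2 bears one hydrogen and the methyl carbon C1, and C1 holds three hydrogens, among them H1.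

What has to happen? The two central carbons are joined, and C4-C7 is the new carbon-carbon bond. H1 leaves C1 and goes to N9, so C1-H1 breaks and N9-H1 forms. Three bonds change order as drawn: C4-N9 drops to a single bond, C7-C2 drops to a single bond, and C2-C1 rises to a double bond. Which double bonds stay as they are? The one from C4 to the other nitrogen and the one from C7 to its methylene group appear on both sides of the arrow. At the saddle point the reacting atoms form a ring of six atoms: C4, C7, C2, C1, H1 and N9. The product, `[H]/N=[C:4](/[NH2:9])[C:7](=C)[CH:2]=[CH2:1]`, is an amidine: C4 now bears C7, an amino group at N9 and an imine nitrogen, and C7 bears the methylene group and a vinyl group made of C2 and C1.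

Barriers from the separated molecules, in electronic energy, in the gas phase, on geometries optimised at B3LYP-D3(BJ)/def2-SVP. This step's barrier reads 39.1 kcal/mol at B3LYP/def2-SVP and 33.1 kcal/mol at B3LYP-D3(BJ)/def2-SVP, a move by -6.0 kcal/mol. The class's own record, 52 steps computed alike: a median move of -6.9 kcal/mol, eight of ten from -8.7 kcal/mol to -5.7 kcal/mol: this step lies inside that span. Add the class's median to a barrier at B3LYP/def2-SVP: in eight of ten or more of these steps the sum lay within 1.8 kcal/mol of the barrier at B3LYP-D3(BJ)/def2-SVP; on a next step of the class allow for as much. For this step too the sum came within the allowance: 32.2 kcal/mol, 0.9 kcal/mol from its barrier at B3LYP-D3(BJ)/def2-SVP; taken as it is, the barrier at B3LYP/def2-SVP misses that at B3LYP-D3(BJ)/def2-SVP by 6.0 kcal/mol; this step is itself among the 52 steps counted.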